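Take the diene `C=C/C=C/[N+](=O)[O-]` and the alkene `C=CC(=O)OC`: of the four ways they have of joining into one ring, which comes to the smallest barrier?

Begin with what you can read off the drawings. In `O=[N+]([O-])/[CH:1]=[CH:3]/[CH:9]=[CH2:7]` the nitro group stands on C1, the chain runs C1, C3, C9, C7, and C7 is the methylene end. In `COC(=O)[CH:5]=[CH2:2]` the ester group stands on C5, and C2 is the methylene end. The diene offers two ends, C1 and C7, and the alkene offers two carbons, C5 and C2. How can they pair up? In two ways, and on either one two bonds form. On the ortho paths the new bonds are C7-C2 and C1-C5, and the atoms C1 and C5 end up as neighbours in the ring, as in `COC(=O)[C@@H:5]1[CH2:2][CH2:7][CH:9]=[CH:3][C@@H:1]1[N+](=O)[O-]`. On the meta paths the new bonds are C7-C5 and C1-C2, and the atom C2 stands between C1 and C5, as in `COC(=O)[C@H:5]1[CH2:7][CH:9]=[CH:3][C@H:1]([N+](=O)[O-])[CH2:2]1`. The remaining changes are shared: C9-C3 rises to a double bond, while C7-C9, C3-C1 and C2-C5 drop to single bonds.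

Each pairing goes by two names, endo and exo, and that makes four paths. In all four transition states the ester carbonyl group is s-cis to the reacting double bond C2-C5, with the reacting atoms in a ring of six. What do you want to know now? How long are the two forming bonds at each transition state? How high is each barrier? What sets the four transition states apart?

Take the endo ortho path. C1-C5 at the transition state of the endo ortho path, 2.44 Å, is longer than C7-C2, 2.10 Å. What height does that structure stand at? For every energy from here on, barriers are counted from the separated molecules; unless something else is named they are given in electronic energy, in the gas phase, at ωB97M-V/def2-TZVP//B3LYP-D3(BJ)/def2-SVP. This path has a barrier of 14.6 kcal/mol in electronic energy above the separated molecules at ωB97M-V/def2-TZVP//B3LYP-D3(BJ)/def2-SVP in the gas phase on the endo ortho path.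

The exo meta path carries the other pairing. Here C1-C2 at the transition state of the exo meta path, 2.16 Å, is shorter than C7-C5, 2.36 Å. In the calculation this path shows a barrier of 16.7 kcal/mol in electronic energy above the separated molecules at ωB97M-V/def2-TZVP//B3LYP-D3(BJ)/def2-SVP in the gas phase on the exo meta path.

Now return to the ortho pairing with its exo form. Here C7-C2 at the transition state of the exo ortho path, 2.11 Å, is shorter than C1-C5, 2.44 Å. The path comes to a barrier of 15.5 kcal/mol in electronic energy above the separated molecules at ωB97M-V/def2-TZVP//B3LYP-D3(BJ)/def2-SVP in the gas phase on the exo ortho path.

That leaves the endo meta path. C1-C2 at the transition state of the endo meta path, 2.16 Å, is shorter than C7-C5, 2.35 Å. Its computed transition state gives a barrier of 16.2 kcal/mol in electronic energy above the separated molecules at ωB97M-V/def2-TZVP//B3LYP-D3(BJ)/def2-SVP in the gas phase on the endo meta path.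

Now set the barriers side by side, beginning with the two ortho paths. The barrier in electronic energy above the separated molecules at ωB97M-V/def2-TZVP//B3LYP-D3(BJ)/def2-SVP in the gas phase of the endo ortho path and that of the exo ortho path lie 0.9 kcal/mol apart, which counts as about the same. The endo ortho path and the exo ortho path lie too close to name a winner. What about the two endo paths? The barrier in electronic energy above the separated molecules at ωB97M-V/def2-TZVP//B3LYP-D3(BJ)/def2-SVP in the gas phase on the endo meta path, 16.2 kcal/mol, is higher than that on the endo ortho path, 14.6 kcal/mol. And the two exo paths? The barrier in electronic energy above the separated molecules at ωB97M-V/def2-TZVP//B3LYP-D3(BJ)/def2-SVP in the gas phase on the exo meta path, 16.7 kcal/mol, is higher than that on the exo ortho path, 15.5 kcal/mol. Across the four paths you find a range of 2.1 kcal/mol between the lowest and the highest value of the barrier in electronic energy above the separated molecules at ωB97M-V/def2-TZVP//B3LYP-D3(BJ)/def2-SVP in the gas phase in the series.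

What sets the transition states apart? You need one convention for that: the charges are IAO charges and the bond orders are of Wiberg's kind, in the IAO basis, at B3LYP-D3(BJ)/def2-SVP. How far along are these structures? The transition state is early in all four paths.

What charge does C5, the carbon with the ester group, carry? The ortho paths show -0.17 e on C5 at the transition state of the endo ortho path and -0.17 e on C5 at the transition state of the exo ortho path. The meta paths show -0.19 e on C5 at the transition state of the exo meta path and -0.19 e on C5 at the transition state of the endo meta path.

And C1, the carbon with the nitro group? The ortho paths show -0.10 e on C1 at the transition state of the endo ortho path and -0.09 e on C1 at the transition state of the exo ortho path. The meta paths show -0.08 e on C1 at the transition state of the exo meta path and -0.08 e on C1 at the transition state of the endo meta path.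

And the products? In rising order of the reaction energy in electronic energy between the separate, relaxed molecules of the two sides at ωB97M-V/def2-TZVP//B3LYP-D3(BJ)/def2-SVP in the gas phase: the exo ortho path, -48.5 kcal/mol, and the exo meta path, -48.4 kcal/mol, and the endo ortho path, -48.1 kcal/mol, about the same; the endo meta path, -46.6 kcal/mol.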